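On the nitrone `CC[N+:7](=[CH2:1])[O-:4]`, an ethyl group sits on N7, the positively charged nitrogen, which also carries the negatively charged oxygen O4 and the methylene end C1. The imine `C/[N:2]=[CH:6]/CC(F)F` has a methyl group on N2, while C6 carries one hydrogen and a methylene that links it to a carbon bearing two fluorines. The product drawn from these two is `CC[N:7]1[CH2:1][C@@H:6](CC(F)F)[N:2](C)[O:4]1`.

As drawn, from left to right, this step is a 1,3-dipolar cycloaddition of a nitrone to an imine. This way round is one of two ways in which these two partners could add; calculation alone does not settle which way such partners take in an experiment.

Two new bonds stand on the product side: C1-C6 forms between the methylene end of the nitrone and the imine carbon, and O4-N2 forms between the nitrone oxygen and the imine nitrogen. The two molecules become one, with a five-membered ring of N7, C1, C6, N2 and O4. C1-N7 drops to a single bond, and C6-N2 drops to a single bond, leaving the product with neither of the double bonds of the starting molecules. The formal charges on N7 and O4 are gone as well. In the product, O4 has a nitrogen on each side, and each of those nitrogens keeps its alkyl group. C6 bears four different groups and is drawn as a stereocentre with one configuration, and C1 is a ring methylene between N7 and C6.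

Each reaction energy is taken between the separate, relaxed molecules of the two sides; all energies are electronic energies in the gas phase; one set of geometries, optimised at B3LYP-D3(BJ)/def2-SVP, serves both levels. From B3LYP-D3(BJ)/def2-SVP to ωB97M-V/def2-TZVP this step's reaction energy goes from 2.4 kcal/mol to -0.3 kcal/mol: the reaction energy shifts by -2.7 kcal/mol; so the reaction energy changes sign with the level. Within the class, over 73 counted steps, shifts run from -5.4 kcal/mol to -1.5 kcal/mol in eight cases of ten, with a median of -2.9 kcal/mol; this step, not one of those counted, lies inside that span. With a further step of this class in hand, the reaction energy at ωB97M-V/def2-TZVP is estimated as the one at B3LYP-D3(BJ)/def2-SVP less 2.9 kcal/mol, allowing 2.5 kcal/mol, that span's farthest reach from its median; that margin is on the change of level alone. This step by the rule: 2.4 kcal/mol less 2.9 kcal/mol comes to -0.5 kcal/mol, where ωB97M-V/def2-TZVP gives -0.3 kcal/mol; the two values lie 0.2 kcal/mol apart, inside the margin.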